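In `COC(=O)[C:1](/[CH:2]=[N:6]/C(C)(C)C)=[N+:3]=[N-:7]>>COC(=O)[c:1]1[cH:2][n:6](C(C)(C)C)[n:7][n:3]1`, the left-hand structure carries a methyl ester group on C1 and a tert-butyl group on N6, the two substituents beside the reacting atoms. The step drawn here, read from left to right, is a ring closure of an alpha-diazoimine to a 1,2,3-triazole. In the reactant, C1 is bonded to the ester carbon, to C2 and to N3. C2 carries one hydrogen and stands in the imine double bond to N6, whose remaining substituent is the tert-butyl group. The diazo unit runs from C1 through N3 to N7. N3 bears the formal positive charge, and the terminal N7 bears the formal negative charge and has no substituent. Traced along the bonds of the reactant, the atoms N7, N3, C1, C2 and N6 make an open chain of five, with N7 and N6 at its two ends and no bond between them.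

The one new bond is N6-N7, which forms between these two ends and closes a five-membered ring. The imine bond N6-C2 drops to a single bond. C2-C1, drawn as a single bond in the reactant, gains double-bond character, and the C1-N3 double bond drops to a single bond. N3 and N7 remain directly bonded on both sides of the arrow. No atom leaves and none arrives, and the two structures are isomers. In the product, `COC(=O)[c:1]1[cH:2][n:6](C(C)(C)C)[n:7][n:3]1`, N6 now bears the tert-butyl group and two ring neighbours, C2 and N7, while the formal charges of the diazo unit are gone.

The geometries come from B3LYP-D3(BJ)/def2-SVP; the barriers, electronic energies in the gas phase, count from the reactant at its lowest located minimum. 6.0 kcal/mol at B3LYP-D3(BJ)/def2-SVP, 7.0 kcal/mol at B3LYP-D3(BJ)/def2-TZVP: this step's barrier moves by +1.0 kcal/mol between the two. Of its class 65 steps are computed alike: for them that move has a median of +1.0 kcal/mol, and eight of ten lie between +0.4 kcal/mol and +1.3 kcal/mol: this step lies inside that span. For a next step of this class computed alike: add the class's median to the barrier at B3LYP-D3(BJ)/def2-SVP and allow for 0.6 kcal/mol: in eight of ten or more of these steps the sum lay that near the barrier at B3LYP-D3(BJ)/def2-TZVP. For this step too the sum came within the allowance: 7.0 kcal/mol, 0.0 kcal/mol from its barrier at B3LYP-D3(BJ)/def2-TZVP; without the median added the miss is 1.0 kcal/mol; this step is itself among the 65 steps counted.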